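A: Look at what sits on the reacting atoms in `CC[C:3](CC)([CH2:4]C#N)[S@@:2](C)=[O:9]>>CC[C:3](CC)=[CH:4]C#N.C[S:2][OH:9]`. C3 carries two ethyl groups, and it is bonded to both S2 and C4. C4 carries the cyano group and H4. S2 carries a methyl group and O9.

B: And on the right of the arrow?

A: Two molecules. In one, C3 still holds its ethyl groups and C4 still holds the cyano group. In the other, S2 keeps its methyl group and O9 now bears the former H4.

B: Which bonds must change, then?

A: H4-C4 breaks and C3-S2 breaks. H4-O9 forms, C4-C3 rises to a double bond, and S2-O9 drops to a single bond. As drawn, from left to right, this step is a sulfoxide syn elimination.

B: Then the open questions are plain. How high is the saddle point that connects these two ends? And when somebody quotes "the barrier", which number is meant?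

A: Start with the convention: what follows is electronic energy at ωB97M-V/def2-TZVP on geometries from B3LYP-D3(BJ)/def2-SVP in the gas phase, with each barrier counted from the reactant at its lowest located minimum, wherever nothing else is named. On that footing the saddle point stands at a 25.9 kcal/mol barrier above the reactant at its lowest located minimum, in electronic energy at ωB97M-V/def2-TZVP//B3LYP-D3(BJ)/def2-SVP in the gas phase.

B: That number leaves the vibrations out. What happens when they come in, one term at a time, beginning with zero-point energy?

A: The same saddle point then stands at a 22.1 kcal/mol barrier above the reactant at its lowest located minimum, in electronic energy with zero-point energy at ωB97M-V/def2-TZVP//B3LYP-D3(BJ)/def2-SVP in the gas phase.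

B: And enthalpy?

A: Here the calculation places it at a 22.1 kcal/mol barrier above the reactant at its lowest located minimum, in enthalpy at ωB97M-V/def2-TZVP//B3LYP-D3(BJ)/def2-SVP in the gas phase.

B: Now free energy, with every vibration treated as harmonic.

A: That kind of energy puts the saddle point at a 21.8 kcal/mol barrier above the reactant at its lowest located minimum, in free energy (harmonic, 1 atm) at ωB97M-V/def2-TZVP//B3LYP-D3(BJ)/def2-SVP in the gas phase.

B: And with the method behind the geometries alone?

A: At B3LYP-D3(BJ)/def2-SVP in the gas phase, free energy (harmonic, 1 atm) in place of electronic energy lowers the barrier, counted from the reactant at its lowest located minimum, by 4.1 kcal/mol.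

B: What is the treatment of low modes after Grimme, and where does it place the saddle point?

A: In that treatment each vibration's entropy lies between that of a harmonic oscillator and that of a free rotor, the softer the vibration the closer to the rotor, while zero-point energy and enthalpy stay harmonic. Applied to this step, it yields a 21.8 kcal/mol barrier above the reactant at its lowest located minimum, in free energy (low modes after Grimme, 1 atm) at ωB97M-V/def2-TZVP//B3LYP-D3(BJ)/def2-SVP in the gas phase.

B: One choice remains, the standard state.

A: With the harmonic treatment, the other standard state gives a 21.8 kcal/mol barrier above the reactant at its lowest located minimum, in free energy (harmonic, 1 M) at ωB97M-V/def2-TZVP//B3LYP-D3(BJ)/def2-SVP in the gas phase. With the low-mode treatment, it gives a 21.8 kcal/mol barrier above the reactant at its lowest located minimum, in free energy (low modes after Grimme, 1 M) at ωB97M-V/def2-TZVP//B3LYP-D3(BJ)/def2-SVP in the gas phase.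

B: Where does the step lead, once it is over the saddle point?

A: The step has a 6.2 kcal/mol reaction energy between the minima at the two ends of the path, in electronic energy at ωB97M-V/def2-TZVP//B3LYP-D3(BJ)/def2-SVP in the gas phase. It also has a -3.4 kcal/mol reaction energy between the minima at the two ends of the path, in electronic energy at B3LYP-D3(BJ)/def2-SVP in the gas phase.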